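Two bonds define the step `COC(OC)/[CH:1]=[CH:4]/[CH2:3][N:9]=[N+:8]=[N-:2]>>COC(OC)[C@H:1]([CH:4]=[CH2:3])[N:2]=[N+:8]=[N-:9]`: N2-C1 has to form and N9-C3 has to break. The step drawn here, read from left to right, is a [3,3]-sigmatropic shift of an allylic azide (Winstein rearrangement).

In the drawn reactant, N9 is the azide nitrogen attached to the methylene carbon C3, N8 is the central azide nitrogen and N2 is the terminal one. C3 is joined to C4, and C4 is double-bonded to C1, which carries a carbon bearing two methoxy groups. C1 and C4 each hold one hydrogen, and C3 holds two. On the product side, that same methoxy-bearing carbon still stands on C1, which is now also bonded to N2 and is drawn as a stereocentre. C3-C4 rises to a double bond and C4-C1 drops to a single bond. The azide unit is drawn with two double bonds on either side. What happens to N8-N2 and N9-N8 on the way across?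

The open questions concern the saddle point. How long are N2-C1 and N9-C3 there, how far has each come, and where between reactant and product does it lie?

The two ends of the path supply the yardstick, with N9-C3 at 1.48 Å at the reactant end of the path and N2-C1 at 1.49 Å at the product end of the path. N2-C1 at the transition state, 2.09 Å, and N9-C3, 2.11 Å, are about the same. The bond orders are of Wiberg's kind, in the IAO basis and the charges are IAO charges, at B3LYP-D3(BJ)/def2-SVP. In bond order, the saddle point has a bond order of 0.36 for N2-C1 at the transition state and a bond order of 0.36 for N9-C3. Along the carbon chain, the same structure has a bond order of 1.48 for C3-C4 and a bond order of 1.43 for C4-C1. In the azide unit it has a bond order of 1.89 for N8-N2 and a bond order of 1.91 for N9-N8. N2-C1 has covered 39% of the way to its product bond order, and N9-C3 has covered 62% of the way to its product bond order. On average the two forming and breaking bonds stand at 51% of their change in bond order. The saddle point is central, and the path runs in one stage.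

Which of the two atoms N2 and C1 takes up electron density on the way to the saddle point? The calculation has -0.19 e on N2 at the reactant end of the path and -0.30 e on N2 at the transition state. For the carbon partner, the values are -0.16 e on C1 at the reactant end of the path and -0.05 e on C1 at the transition state.

How high is the climb to this point? Unless something else is named, an energy here is an electronic energy at ωB97M-V/def2-TZVP on geometries from B3LYP-D3(BJ)/def2-SVP in the gas phase, and a barrier is counted from the reactant at its lowest located minimum. The computed climb comes to a barrier of 26.9 kcal/mol in electronic energy above the reactant at its lowest located minimum at ωB97M-V/def2-TZVP//B3LYP-D3(BJ)/def2-SVP in the gas phase. Where does the step end? In the calculation the step closes with a reaction energy of 1.5 kcal/mol in electronic energy between the separate, relaxed molecules of the two sides at ωB97M-V/def2-TZVP//B3LYP-D3(BJ)/def2-SVP in the gas phase.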